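`N#CC[C:2]1([F:9])[N:3]=[N:8]1>>N#CC[C:2][F:9].[N:3]#[N:8]`

`F[C:2]1(CC2CCC2)[N:3]=[N:8]1>>F[C:2]CC1CCC1.[N:3]#[N:8]`

The pair shown is made of two reactions of a single class: each time, from left to right as drawn, a loss of dinitrogen from a diazirine to a carbene.

Same core in both: a three-membered ring of C2, N3 and N8, with F9 on C2 and a methylene carbon as the other substituent of C2. The left-hand side of each reaction is that one ring compound. The right-hand side has two molecules: dinitrogen, made of N3 and N8, and a carbene in which C2 carries only F9 and the methylene carbon. C2-N3 and C2-N8 are gone on the right, and no new pair of atoms is joined; N3-N8, drawn double on the left, is triple on the right. The one changed group hangs on the methylene carbon: a cyano group in the cyano member, a cyclobutyl ring in the cyclobutyl member. On each side it stands one atom away from C2, with the methylene carbon between them, in the diazirine on the left and in the carbene on the right.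

Right-hand side less left-hand side, taken between the separate, relaxed molecules of the two sides: that is either member's reaction energy; what is compared throughout is the electronic reaction energy in the gas phase; at neither level is a structure relaxed again: reactants and products stand as optimised at B3LYP-D3(BJ)/def2-SVP; lower means further towards the negative; at 1.0 kcal/mol or less apart, two reaction energies are too close to call.

The cyano member has a reaction energy of 8.9 kcal/mol at M06-2X/def2-TZVP, the cyclobutyl member one of 10.9 kcal/mol: the cyano member is lower in reaction energy by 2.0 kcal/mol.

At ωB97M-V/def2-TZVP the cyano member shows a reaction energy of 5.9 kcal/mol, the cyclobutyl member one of 8.1 kcal/mol; the cyano member's reaction energy is the lower of the two, by 2.2 kcal/mol.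

Run the cyclobutyl member's reaction forwards and the cyano member's backwards, on paper: the energy of that exchange is the cyclobutyl member's reaction energy less the cyano member's.

The shifts from M06-2X/def2-TZVP to ωB97M-V/def2-TZVP are -3.0 kcal/mol (the cyano member) and -2.8 kcal/mol (the cyclobutyl member): the difference goes from +2.0 kcal/mol to +2.2 kcal/mol, a change of 0.2 kcal/mol.

For 102 counted pairs from 78 reactions of the class, this change of level shifts a reaction energy by 2.8 kcal/mol and the difference within a pair by 0.2 kcal/mol, median sizes; in eight pairs out of ten the difference changes by at most 0.5 kcal/mol; for the 58 pairs that can be ranked at M06-2X/def2-TZVP, the ranking at ωB97M-V/def2-TZVP is the same in 57, reversed in none and too close to call in 1; this pair is one of the pairs counted for the class.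

If a pair is a new one of this class, carry the difference at M06-2X/def2-TZVP over unchanged; eight times out of ten the difference at ωB97M-V/def2-TZVP lies within 0.5 kcal/mol of that; of the 58 ranked pairs the ranking survives in 57; one reaction energy alone shifts by 2.8 kcal/mol in the median, at least double the 0.2 kcal/mol of a difference; agreement between the two settings is counted; the accuracy of either level is a separate matter.

In this pair the difference changes by 0.2 kcal/mol, within the rule's 0.5 kcal/mol; the cyano member stays the lower member, at M06-2X/def2-TZVP and at ωB97M-V/def2-TZVP.

How often such an estimate holds was counted on some computed cases of the class; for further cases it may hold less often.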